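Which bonds have to be made and broken in `C[S@@:4](=[O:1])[S:5][CH2:3]c1cccc(F)c1>>C[S:4][OH:1].Fc1cccc([CH:3]=[S:5])c1`, and what should I allow for on its barrier when the kind of calculation changes?

Let us take it patiently. The bond H3-O1 has to form, while H3-C3 and S5-S4 have to break. As drawn, from left to right, this step is a syn elimination of a thiosulfinate over five centres, giving a thiocarbonyl compound and a sulfenic acid.

Now look at the reactant. Sulfur S4 is a stereocentre: it carries a methyl group, the doubly bonded oxygen O1 and the second sulfur, S5. S5 links S4 to the methylene carbon C3. C3 bears H3, one further hydrogen and a benzene ring with a fluorine in the meta position. At the saddle point, O1, H3, C3, S5 and S4 form a ring of five atoms.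

Two molecules come out. In the sulfenic acid, S4-O1 drops to a single bond, O1 bears the former H3, and S4 now bears the methyl group and O1. In the thiocarbonyl compound, C3-S5 rises to a double bond, and C3 now bears one hydrogen and the fluorinated ring.

Both barriers are electronic energies in the gas phase, counted from the reactant at its lowest located minimum, on geometries from B3LYP-D3(BJ)/def2-SVP. This step's barrier is 23.9 kcal/mol at M06-2X/def2-TZVP and 25.8 kcal/mol at ωB97M-V/def2-TZVP: it moves by +1.9 kcal/mol. In its class the 96 steps computed alike have a median move of +2.1 kcal/mol; eight of ten are found in the span from +1.8 kcal/mol to +2.2 kcal/mol: this step lies inside that span. For a next step computed alike expect the barrier at ωB97M-V/def2-TZVP within 0.3 kcal/mol of its barrier at M06-2X/def2-TZVP plus the class's median: of the steps counted, eight of ten or more bear that out. Taken as it is, this step's barrier at M06-2X/def2-TZVP misses the one at ωB97M-V/def2-TZVP by 1.9 kcal/mol; the sum with the median is 26.0 kcal/mol, 0.2 kcal/mol the distance left: within the allowance. The 96 steps counted include this step.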